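On seeing the structures, the forecaster thought of a four-centre addition of methanol to the imine, with the unusual sense of addition. The drawn reaction is `[H]/[N:3]=[CH:1]\C(O)NC.C[OH:6]>>CNC(O)[CH2:1][NH:3][O:6]C`. In the reactants H6 is bonded to O6, and C1 and N3 share a double bond. In the product C1-H6 forms, N3-O6 forms, O6-H6 breaks, and the four named atoms make the ring of the transition state.

What would have to be known to estimate the height of this step? The forecaster reasoned that a ring of four reacting atoms would be costly for any sense of addition. It reasoned further that C1 should be the electrophilic end of the double bond, while the hydrogen it receives would be protic in character. The forecaster argued that N3 would have to accept the oxygen, and that the new nitrogen-oxygen bond should be a weak one. In the forecaster's view the neighbouring hydroxyl and methylamino groups would give no real help, and no basic site could relay the hydrogen. The forecaster concluded that the barrier should be high.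

What of the geometry? The forecaster expected the bond from oxygen to hydrogen to be considerably stretched at the transition state. It expected the distance from nitrogen to oxygen to remain long. The forecaster judged that breaking and forming would both be advanced, and it concluded that the transition state should be central.

Now the calculation, geometry before energy. How long are the three changing bonds at the saddle point? The calculation gives 1.24 Å for C1-H6 and 2.08 Å for N3-O6 and 1.47 Å for O6-H6 at the transition state. A length alone says nothing of a bond's share of its change, and for that a definition is needed: the bond orders are of Wiberg's kind, in the IAO basis and the charges are IAO charges, at B3LYP-D3(BJ)/def2-SVP on the data set's geometries. On the two forming bonds: C1-H6 has made 60% of its change in bond order at the transition state, and N3-O6 has made 56% of its change in bond order. On the breaking bond: O6-H6 has made 66% of its change in bond order. The average is the next thing to ask for: the three forming and breaking bonds have made 61% of their change in bond order on average. The double bond of the imine is the fourth item, and the calculation gives C1-N3 with a bond order of 1.34. Where does the charge sit in the ring? The calculation finds H6 with a charge of 0.25 e and O6 with a charge of -0.50 e.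

Before any energy, the convention has to be fixed: barriers are counted from the separate reactants, each as the data set optimised it on its own; unless something else is named they are given in electronic energy, in the gas phase, at B3LYP-D3/TZVP. The energies are the RGD1 data set's own, at B3LYP-D3/TZVP; the set assigned the saddle point to this reaction with a trained classifier and reports no path followed from it at a DFT level; bond orders and charges are ours, at B3LYP-D3(BJ)/def2-SVP on the data set's geometries. How high is the step? The calculation gives a 67.8 kcal/mol barrier in electronic energy at B3LYP-D3/TZVP in the gas phase (above the separate reactants, each as the data set optimised it on its own). How do the two sides compare? The calculation gives a reaction energy of 15.4 kcal/mol in electronic energy at B3LYP-D3/TZVP in the gas phase (between the molecules of the two sides, each as the data set optimised it on its own). For the back reaction it gives a reverse barrier of 52.4 kcal/mol in electronic energy at B3LYP-D3/TZVP in the gas phase (above the product as the data set optimised it on its own).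

The verdicts can now be taken item by item. On the barrier: the blind forecast of 54.0 kcal/mol for the barrier in electronic energy at B3LYP-D3/TZVP in the gas phase (above the separate reactants, each as the data set optimised it on its own) came out 13.8 kcal/mol too low. On the nitrogen-oxygen distance: the blind forecast of 1.95 Å for N3-O6 at the transition state came out 0.13 Å too short, which counts as a hit. On the oxygen-hydrogen distance: the forecast of 1.30 Å for O6-H6 came out 0.17 Å too short. On the position of the transition state: the blind forecast that the transition state would be central does not hold: this is a late transition state.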